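`O=[C:1]1[CH:4]=[C:2](Cl)[C@@H:9]1Cl>>O=[C:1]=[CH:4]/[C:2](Cl)=[CH:9]\Cl`

`CC(C)(C)[C@@H:9]1[C:1](=O)[CH:4]=[C:2]1Cl>>CC(C)(C)/[CH:9]=[C:2](/Cl)[CH:4]=[C:1]=O`

Each of the two reactions drawn here, read from left to right, is an electrocyclic ring opening of a cyclobutenone to a vinylketene.

The two structures differ at a single position: C9 carries a chlorine atom in the chloro member and a tert-butyl group in the tert-butyl member. Every other substituent is shared. Each reactant is a four-membered ring of carbon atoms containing one ketone carbon and one carbon-carbon double bond. In both members C1 is the ketone carbon, C4 bears one hydrogen and is double-bonded to C2, C2 bears a chlorine atom, and C9, a saturated stereocentre with one hydrogen, is bonded to both C2 and C1. The bond changes are the same in both reactions: C1-C9 breaks, and the ring opens. No bond forms between atoms that stood apart in the reactant. In the same step, C1-C4 rises to a double bond, C2-C9 rises to a double bond, and C4-C2 drops to a single bond. The group that varies stands directly on an atom of the bond that breaks; the shared chlorine atom on C2 stands next to that atom. Each product is an open chain: a ketene at C1 and C4, attached at C4 to an alkene at C2 and C9, with the varied group still on C9 and the chlorine atom still on C2.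

Gaps of 1.0 kcal/mol or less are left uncalled; both media are asked on one set of geometries, optimised in the gas phase; a barrier means, for both members, the height above the reactant at its lowest located minimum; the numbers compared are electronic energies at B3LYP-D3(BJ)/def2-SVP. In the gas phase one finds a barrier of 29.1 kcal/mol for the chloro member and of 28.5 kcal/mol for the tert-butyl member; the gap, 0.6 kcal/mol, is too close to call. The chloro member comes to a barrier of 31.0 kcal/mol in a conductor-like polarizable continuum model of acetonitrile, the tert-butyl member to one of 29.9 kcal/mol, a gap of 1.1 kcal/mol with the tert-butyl member as the lower. From the gas phase to the conductor-like model of acetonitrile the chloro member's barrier moves by +1.9 kcal/mol and the tert-butyl member's by +1.4 kcal/mol; the gap, the tert-butyl member's barrier less the chloro member's, goes from -0.6 kcal/mol to -1.1 kcal/mol: a move of 0.5 kcal/mol. With 350 pairs of 307 reactions of this class counted, by size, the median move is 1.4 kcal/mol for a barrier and 0.4 kcal/mol for a gap, and eight gaps of ten move by 0.7 kcal/mol or less; among the 237 pairs with a called gap in the gas phase the order is the same in the conductor-like model of acetonitrile for 213, the other way round for none and too close to call for 24; the count holds this pair too. When a further pair of the class is taken up, the gap in the gas phase carries over to the conductor-like model of acetonitrile as it is, within 0.7 kcal/mol in eight cases of ten; a single barrier is another matter: its median move, 1.4 kcal/mol, is at least twice the gap's, 0.4 kcal/mol; the 0.7 kcal/mol comes from the spread of the gaps' moves and holds nothing of the error of the continuum model. Here the gap moves by 0.5 kcal/mol and so lies within the 0.7 kcal/mol that eight of ten keep; and an order that cannot be called in the gas phase is called in the conductor-like model of acetonitrile: the lower barrier is the tert-butyl member's.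

How often such an estimate holds was counted on some computed cases of the class; for further cases it may hold less often.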